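As drawn, `[CH:6]#[N+:1][NH-:5]` is a chain of three heavy atoms: C6 bears one hydrogen, N1 in the middle carries the formal positive charge, and N5 at the other end bears one hydrogen and the formal negative charge. In `COB(OC)[CH:8]=[CH2:3]` the alkene carbon C8 is bonded to a boron atom that holds two methoxy groups, and C3 is an unsubstituted methylene end.

Which bonds must change? The product `COB(OC)[C@@H:8]1[NH:5][N:1]=[CH:6][CH2:3]1` is a ring of five atoms. C6-C3 forms and N5-C8 forms. The boron group remains on C8, next to N5 in the ring.

How high should the climb be? The forecaster reasoned that the empty orbital on boron would make the alkene a readier acceptor toward the three-atom partner. It thought that the two methoxy groups would temper this effect. The forecaster judged the three-atom partner to be reactive, with few stabilising features to give up, and expected a low barrier on that ground.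

How much energy should be released? The forecaster expected a strong release, since two pi bonds would be traded for two sigma bonds while no bond would be cut outright.

An energy is now needed, and with it a convention: energies are given in electronic energy at ωB97M-V/def2-TZVP//B3LYP-D3(BJ)/def2-SVP in the gas phase, unless something else is named, and a barrier is counted from the separated molecules. For the saddle point the calculation finds a 4.5 kcal/mol barrier in electronic energy above the separated molecules at ωB97M-V/def2-TZVP//B3LYP-D3(BJ)/def2-SVP in the gas phase. On the height of the climb, the blind forecast of 9.0 kcal/mol for the barrier in electronic energy above the separated molecules at ωB97M-V/def2-TZVP//B3LYP-D3(BJ)/def2-SVP in the gas phase lies 4.5 kcal/mol over the calculated value. The blind forecast of -56.0 kcal/mol for the reaction energy in electronic energy between the separate, relaxed molecules of the two sides at ωB97M-V/def2-TZVP//B3LYP-D3(BJ)/def2-SVP in the gas phase lies 9.6 kcal/mol over the calculated value.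

What does the same saddle point cost in the other kinds of energy? With vibrations included, going from electronic energy to electronic energy with zero-point energy at B3LYP-D3(BJ)/def2-SVP in the gas phase raises the barrier, counted from the separated molecules, by 1.5 kcal/mol. Going from electronic energy to enthalpy at B3LYP-D3(BJ)/def2-SVP in the gas phase moves the barrier, counted from the separated molecules, by 0.7 kcal/mol, which counts as about the same. Then comes the harmonic free energy, where the optimised structures yield an 18.0 kcal/mol barrier in free energy (harmonic, 1 atm) above the separated molecules at ωB97M-V/def2-TZVP//B3LYP-D3(BJ)/def2-SVP in the gas phase.

What is the treatment of low modes after Grimme? Each vibration's entropy is placed between that of a harmonic oscillator and that of a free rotor, closer to the rotor the softer the vibration, while zero-point energy and enthalpy stay harmonic. Treated in this way, the step has an 18.3 kcal/mol barrier in free energy (low modes after Grimme, 1 atm) above the separated molecules at ωB97M-V/def2-TZVP//B3LYP-D3(BJ)/def2-SVP in the gas phase.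

What remains is the standard state, and there the same treatment leads to a 16.4 kcal/mol barrier in free energy (low modes after Grimme, 1 M) above the separated molecules at ωB97M-V/def2-TZVP//B3LYP-D3(BJ)/def2-SVP in the gas phase.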